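Begin with the drawing alone: `c1(-c2c(OC)[c:1]c(N(C[CH:8]=[CH2:6])C(=O)C(NC(C)(C)C)=O)cc2)nc[nH]n1>>[C@H:8]1([c:1]2c(c(ccc2N(C(C(=O)NC(C)(C)C)=O)C1)-c1n[nH]cn1)OC)[CH2:6]`. On the left, C1 is the ring carbon that carries the radical. One neighbour of C1 bears the methoxy group, and the other bears the nitrogen. The triazole ring stands on the ring carbon next to the methoxy carbon. The nitrogen carries two groups: the allyl group and a chain of two adjacent carbonyl groups ending in a tert-butyl amide. In the allyl group, a methylene links the nitrogen to C8, the inner alkene carbon, and C6 is the terminal methylene.

In kind, the step is a five-membered ring closure by an aryl radical onto an allyl group.

What must change between the two drawings? C8-C1 forms, and nothing breaks. C6-C8 turns into a single bond, and in the product C6 carries the radical. A drawing gives neither distances nor energies, so each has to be asked for in turn. What is the length of the alkene bond in the reactant? The computation returns C6-C8 of length 1.32 Å at the start of the path.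

How close are C1 and C8 in the transition state, and what has become of the alkene bond there? The transition state has C8-C1 measuring 2.24 Å in the transition state and a C6-C8 distance of 1.35 Å at the saddle point. And what do the same two bonds look like once the ring is closed? The optimised product has C8-C1 at 1.51 Å at the product end of the path and a C6-C8 distance of 1.48 Å at the path's end.

Geometry alone leaves the energy open, and a sceptic wants the conventions stated before any value. Here, barriers start from the starting minimum, as gas-phase electronic energy. Both energies and geometries come from OrbMol v2, which is a neural network potential.

How high is the climb? The ring closure has a barrier that comes to 4.7 kcal/mol. And where does the step finish? The closure comes with a reaction energy of -32.3 kcal/mol from start to end of the path. A single initial conformer stands behind the barrier. The potential was fitted to ωB97M-V/def2-TZVPD.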